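`CCc1cc(-c2ccc3c(c2)CCC[C:3]3=[O:5])ccc1OC.[IrH+:7]<-1<-2<-3<-45(<-[c]6(C)[c]4(C)[c]3([c]1([c-]26C)C)C)<-[NH2:4]CC[N:1]5S(C)(=O)=O`

A: The organic partner is an aryl tetralone, whose ring carbon C3 carries O5 and whose fused benzene ring bears an outer benzene ring with ethyl and methoxy groups on neighbouring carbons, and it comes with an iridium complex: `CCc1cc(-c2ccc3c(c2)CCC[C:3]3=[O:5])ccc1OC.[IrH+:7]<-1<-2<-3<-45(<-[c]6(C)[c]4(C)[c]3([c]1([c-]26C)C)C)<-[NH2:4]CC[N:1]5S(C)(=O)=O>>CCc1cc(-c2ccc3c(c2)CCC[C@H:3]3[OH:5])ccc1OC.[Ir+:7]1<-2<-3<-4<-5(<-[c-]6([c]5(C)[c]2([c]3(C)[c]46C)C)C)[N:1](S(=O)(=O)C)CC[NH:4]1`

B: Where is it bound?

A: At the start and at the end the two drawn molecules form a single complex.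

B: And on the metal?

A: The ligands on Ir7 at the start include pentamethylcyclopentadienyl and a mesylated ethylenediamine. A carbon chain joins N1 to N4, closing a ring through Ir7. H7 sits on Ir7, and H4 sits on N4.

B: What does the step do?

A: The step is the reduction of a carbonyl group by an iridium hydride and the amine bound beside it. As the drawing has it, C3-H7 and O5-H4 form while Ir7-H7 and N4-H4 break. Both geometries and energies are those of OrbMol v2 (a neural network potential). The whole is neutral, as the charges drawn on the metal and on its ring cancel.

B: The forecaster saw the drawing, the kind of step, the method and a note on the starting form, but no number. The forecaster pictured H7 pushed onto C3 while H4 passed from N4 to O5 in one concerted outer-sphere motion, with the carbonyl staying off the metal. It took the start for a hydrogen-bonded encounter complex, which put the foot of the barrier in a stabilised minimum. It reasoned that the electron-rich ring ligand made the hydride willing to leave, while the mesyl group on N1 made the metal less hydridic and N4-H4 more acidic. It counted the lost conjugation of the aryl ketone as a cost, yet it credited contact between the aromatic ring on C3 and the methylated ring ligand with easing the saddle point. It therefore settled on a low barrier, with the hydride leading and the proton lagging. It weighed the strong iridium-hydride bond and the lost conjugation against the new carbon-hydrogen bond and the alcohol's hydrogen bond to nitrogen, and it called the step mildly uphill. It judged that this placed the saddle point a little past the midpoint, with H7 still far from C3 and its bond to Ir7 only modestly stretched.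

A: OrbMol v2 aims to copy ωB97M-V/def2-TZVPD; a small network trained at that level on similar steps corrected the electronic energies. The electronic energies hold no zero-point energy, while a hydrogen moves in this step. Gas-phase electronic energy is meant, measured from the starting form. This step has a 20.4 kcal/mol barrier and 13.0 kcal/mol for the reverse step. One conformer and arrangement of the partners was followed, and a lower one is not ruled out. In the arrangement computed, the aromatic ring on C3 faces the ring ligand of Ir7. The guess for the barrier, 10.0 kcal/mol, came out 10.4 kcal/mol too low.

B: And the end of the step?

A: The step ends 7.4 kcal/mol above its start. On end minus start the forecaster named 4.0 kcal/mol, which is 3.4 kcal/mol too low. This is a single step of the cycle, from a complex taken as formed.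

B: Where is H7 at the top of the barrier?

A: In the starting form Ir7-H7 is 1.59 Å, at the top of the barrier 1.85 Å. At the top of the barrier C3-H7 is 1.26 Å, in the final form 1.10 Å. The hydride still bridges metal and carbon at the transition state, nearer to carbon, while the proton is on the move. The angle Ir7-H7-C3 measures 151° at the top of the barrier. On C3-H7 in the transition structure the forecaster named 1.52 Å, which is 0.26 Å too long. For Ir7-H7 at the saddle the forecast was 1.74 Å, 0.11 Å too short.

B: And H4?

A: N4-H4 is 1.02 Å in the starting form and 1.20 Å at the top of the barrier. The angle N4-H4-O5 is 165° at the top of the barrier. The saddle-point length of O5-H4 is left out, as the method fixes it less well. In the final form O5-H4 measures 0.97 Å.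

B: What happens to C3-O5 and to the nitrogens on Ir7?

A: O5-C3 goes from 1.22 Å through 1.32 Å at the top of the barrier to 1.42 Å. Ir7-N4 moves from 2.16 Å in the starting form to 2.10 Å at the top of the barrier and to 1.95 Å in the final form. At the top of the barrier Ir7-N1 comes to 2.10 Å; it is 2.13 Å in the starting form and 2.05 Å in the final form.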